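I start from the drawing: `CO[CH2:6][C@H:1](C#N)[O:2][CH:7]=[O:9]>>CO/[CH:6]=[CH:1]\C#N.[O:2]=[CH:7][OH:9]`. H6-O9 has to form. H6-C6 has to break, and C1-O2 has to break too. C6 carries the methoxy group and H6. C1 carries the cyano group and O2. O2 belongs to the ester group, with C7 and O9 beyond it. H6 has to travel from C6 to O9. Now I look at what remains. C6-C1 rises to a double bond, and that bond bears the methoxy and cyano groups in `CO/[CH:6]=[CH:1]\C#N`. O2-C7 rises to a double bond. C7-O9 drops to a single bond. The acid `[O:2]=[CH:7][OH:9]` leaves with the former H6 on O9. As drawn, from left to right, this step is an ester pyrolysis (syn elimination of an acid from a carboxylic or carbonic ester).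

I fix the geometry next. At the saddle point the reacting atoms form a ring of six atoms: H6, C6, C1, O2, C7 and O9. The saddle point and the minima on both sides were optimised at B3LYP-D3(BJ)/def2-SVP in the gas phase. Every other level is a single point on those geometries. What does each of those levels do to the barrier? How high is the barrier at each one? One convention from here on: unless the sentence names something else, read every energy as electronic energy at B3LYP-D3(BJ)/def2-SVP in the gas phase and every barrier as measured from the reactant at its lowest located minimum.

I take the shifts one at a time, beginning with the level that uses another basis set. Going from B3LYP-D3(BJ)/def2-SVP to B3LYP/6-31G(d)//B3LYP-D3(BJ)/def2-SVP, in electronic energy in the gas phase, raises the barrier, counted from the reactant at its lowest located minimum, by 2.7 kcal/mol (this shift includes the effect of dropping the dispersion correction). Next comes a level with the basis set of the geometry's own level and another functional. Going from B3LYP-D3(BJ)/def2-SVP to ωB97X-D/def2-SVP//B3LYP-D3(BJ)/def2-SVP, in electronic energy in the gas phase, raises the barrier, counted from the reactant at its lowest located minimum, by 6.6 kcal/mol. My last level has another functional and another basis set. Going from B3LYP-D3(BJ)/def2-SVP to M06-2X/def2-TZVP//B3LYP-D3(BJ)/def2-SVP, in electronic energy in the gas phase, raises the barrier, counted from the reactant at its lowest located minimum, by 9.6 kcal/mol.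

Now I want the barriers themselves, in that order of levels. I begin at the geometry's own level, where the step has a 49.8 kcal/mol barrier in electronic energy above the reactant at its lowest located minimum at B3LYP-D3(BJ)/def2-SVP in the gas phase. The step then carries a 52.5 kcal/mol barrier in electronic energy above the reactant at its lowest located minimum at B3LYP/6-31G(d)//B3LYP-D3(BJ)/def2-SVP in the gas phase. Next comes a 56.4 kcal/mol barrier in electronic energy above the reactant at its lowest located minimum at ωB97X-D/def2-SVP//B3LYP-D3(BJ)/def2-SVP in the gas phase. The list closes with a 59.4 kcal/mol barrier in electronic energy above the reactant at its lowest located minimum at M06-2X/def2-TZVP//B3LYP-D3(BJ)/def2-SVP in the gas phase.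

That leaves the two ends of the path. Where do the products stand relative to `COC[C@H](C#N)OC=O`? I start again at the geometry's own level, with a reaction energy that comes to 7.6 kcal/mol in electronic energy between the separate, relaxed molecules of the two sides at B3LYP-D3(BJ)/def2-SVP in the gas phase. The next entry is a reaction energy that comes to 6.4 kcal/mol in electronic energy between the separate, relaxed molecules of the two sides at B3LYP/6-31G(d)//B3LYP-D3(BJ)/def2-SVP in the gas phase. After it I write down a reaction energy that comes to 9.3 kcal/mol in electronic energy between the separate, relaxed molecules of the two sides at ωB97X-D/def2-SVP//B3LYP-D3(BJ)/def2-SVP in the gas phase. I finish with a reaction energy that comes to 7.0 kcal/mol in electronic energy between the separate, relaxed molecules of the two sides at M06-2X/def2-TZVP//B3LYP-D3(BJ)/def2-SVP in the gas phase.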